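`Cc1ccc(-[c:4]2[n:2][s:6][c:5](=O)[o:3]2)o1`

On the board we have a furan ring with a methyl group, and that ring sits on C4 of a five-membered ring: `Cc1ccc(-[c:4]2[n:2][s:6][c:5](=O)[o:3]2)o1>>Cc1ccc([C:4]#[N+:2][S-:6])o1.O=[C:5]=[O:3]`. Let us read round the ring. C4 is bonded to N2 and O3, N2 to S6, S6 to C5, and C5 to O3, and C5 also carries the exocyclic carbonyl oxygen. As drawn, from left to right, this step is a loss of carbon dioxide from a 1,3,4-oxathiazol-2-one to a nitrile sulfide. Two bonds break, C4-O3 and S6-C5. On the right of the arrow we see C4-N2 drawn as a triple bond and C5-O3 drawn as a double bond in carbon dioxide.

Now we ask what a forecaster would make of the structures alone. The forecaster reasoned that the long and polarizable bond from S6 to C5 would stretch first. It argued, mistakenly, that the carbonyl oxygen on C5 was eager to become the second double bond of carbon dioxide; that oxygen is already doubly bonded, and the second double bond forms between C5 and O3. The forecaster judged C4-O3 to be shorter and stronger, and it expected that bond to give way later as C4-N2 tightened toward the triple bond. The forecaster expected a single transition state with no intermediate on the way. The forecaster reasoned that very stable carbon dioxide would be offset by a charge-separated nitrile sulfide. It concluded that the transition state would lie near the middle of the path. The forecaster inferred a barrier from the heating it assumed such rings would need.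

Now we turn to the calculation, and two conventions go on the board. Energies are given in electronic energy at B3LYP-D3(BJ)/def2-SVP in the gas phase, unless something else is named, and a barrier is counted from the minimum at the reactant end of the path. By bond order is meant the Wiberg bond order in the IAO basis, by charge the IAO charge.

We keep our eyes on C4-O3 and S6-C5 as we walk the path: 4% into the stretch of the path in which the bonds change, the electronic energy at B3LYP-D3(BJ)/def2-SVP in the gas phase stands at 9.4 kcal/mol above the minimum at the reactant end of the path; C4-O3 is 1.48 Å long (bond order 0.92), S6-C5 is 1.86 Å long (0.96).

Where does the transition state lie? The transition state lies at 48% of the stretch of the path in which the bonds change. On the placing of the saddle point, the blind forecast that the transition state would be central does not hold: the two breaking bonds have made 61% of their change in bond order at the transition state, on average: by that measure (under 40% early, over 60% late) it is late; where it lies on the way, in per cent of the stretch, is another measure.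

How high is the climb? The calculation gives a 42.3 kcal/mol barrier in electronic energy above the minimum at the reactant end of the path at ωB97M-V/def2-TZVP//B3LYP-D3(BJ)/def2-SVP in the gas phase. The path itself comes with a 34.7 kcal/mol barrier in electronic energy above the minimum at the reactant end of the path at B3LYP-D3(BJ)/def2-SVP in the gas phase. The blind forecast of 33.0 kcal/mol for the barrier in electronic energy above the minimum at the reactant end of the path at B3LYP-D3(BJ)/def2-SVP in the gas phase came out 1.7 kcal/mol too low, which counts as a hit.

Do C4-O3 and S6-C5 change together or one after the other? The blind forecast that S6-C5 would change before C4-O3 along the path does not hold: along the path S6-C5 lags behind C4-O3. C4-O3 is half changed at 32% of the stretch of the path in which the bonds change, and S6-C5 is half changed at 49% of that stretch.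

And the shape of the path? The blind forecast that the path would run in one stage holds: the path has a single stage.

Now we return to C4-O3 and S6-C5 once more: 74% into the stretch of the path in which the bonds change, the electronic energy at B3LYP-D3(BJ)/def2-SVP in the gas phase stands at 28.0 kcal/mol above the minimum at the reactant end of the path; C4-O3 is 2.30 Å long (bond order 0.06), S6-C5 is 2.43 Å long (0.26).

At 74% of that stretch the path is not yet at its end: the energy there lies 20.4 kcal/mol above the minimum at the product end of the path. Overall we find a reaction energy of 7.6 kcal/mol in electronic energy between the minima at the two ends of the path at B3LYP-D3(BJ)/def2-SVP in the gas phase. On the same geometries the more reliable ωB97M-V/def2-TZVP gives this step a reaction energy of +17.5 kcal/mol.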